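In `CO[C@@H:7]([CH:4]=[CH2:1])[CH2:3][C:8](c1ccccc1)=[CH2:2]>>CO/[CH:7]=[CH:4]\[CH2:1][CH2:2][C:8](c1ccccc1)=[CH2:3]`, C1-C2 forms between two terminal methylene carbons. C7-C3 breaks between the carbon bearing the methoxy group and the methylene carbon of the chain. As drawn, from left to right, this step is a Cope rearrangement. The reactant `[CH2:1]=[CH:4][C@@H:7]([CH2:3][C:8](=[CH2:2])c1ccccc1)OC` is an open-chain diene whose double bonds, C1-C4 and C8-C2, are separated by the two saturated carbons C7 and C3. C1 and C2 are the unsubstituted ends of these double bonds, each with two hydrogens. C4 carries one hydrogen and links the vinyl group to C7. C7 is a stereocentre and bears the methoxy group, one hydrogen, C4 and C3. C3 is a methylene carbon linking C7 to C8, and C8 bears the phenyl group and no hydrogen. The methoxy oxygen and the phenyl ring stand outside the reacting atoms, which run along the chain C1, C4, C7, C3, C8, C2. At the saddle point these atoms form a ring of six atoms with a chair shape. In the same step, C1-C4 and C8-C2 each drop to a single bond, while C4-C7 and C3-C8 each rise to a double bond. The product `[CH2:3]=[C:8]([CH2:2][CH2:1]/[CH:4]=[CH:7]\OC)c1ccccc1` is again an open-chain diene, in which C1 and C2 are a pair of methylene carbons linking C4 to C8. C7 now bears the methoxy group and one hydrogen on the new C4-C7 double bond, drawn with the methoxy group and C1 cis, and the stereocentre is gone. C8 keeps the phenyl group and has C3 as its new methylene end. On geometries from B3LYP-D3(BJ)/def2-SVP throughout: electronic energies in the gas phase, with barriers from the reactant at its lowest located minimum. This step's barrier reads 33.4 kcal/mol at B3LYP/def2-SVP and 29.3 kcal/mol at B3LYP-D3(BJ)/def2-SVP, a move by -4.1 kcal/mol. The 506 steps of its class computed alike show -2.6 kcal/mol in the median for that change, eight of ten between -5.0 kcal/mol and -1.6 kcal/mol: this step lies inside that span. For a next step of this class computed alike: add the class's median to the barrier at B3LYP/def2-SVP and allow for 2.4 kcal/mol: so near the sum came to the barrier at B3LYP-D3(BJ)/def2-SVP in eight of ten or more of these steps. Tried on this step: 30.8 kcal/mol expected, 29.3 kcal/mol found at B3LYP-D3(BJ)/def2-SVP: off by 1.5 kcal/mol, inside the allowance.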